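I start with what is drawn. The reactant is `C=[C:1]=[C:8](C)[CH:9](N)[O:4]C`. C1 is the middle carbon of an allene: a terminal methylene group on one side, C8 on the other. C8 carries a methyl group and is bonded to C9. C9 carries one hydrogen, an amino group and the methoxy oxygen O4. O4 has its own methyl group.

Now the product, `C=[C:1]([O:4]C)/[C:8](C)=[CH:9]\N`. The methoxy group sits on C1. The amino group is still on C9. The terminal methylene group is still doubly bonded to C1.

I list the changes. C1-O4 forms. C9-O4 breaks. C1-C8 drops to a single bond. C8-C9 rises to a double bond. The methoxy group moves from one end of a three-carbon unit to the other end. The reacting atoms are C1, C8, C9 and O4, and they make a ring of four atoms at the transition state.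

I write down my questions. Where on the path does the transition state lie? How far along is each of the two bonds to O4 at that place? Do the bonds change in a single sweep or in separate episodes? How high is the barrier?

I need conventions to go on. For the energies, the level is B3LYP-D3(BJ)/def2-SVP in the gas phase and the energies are given in electronic energy, unless something else is named; a barrier is counted from the minimum at the reactant end of the path. For the bonds, by bond order is meant the Wiberg bond order in the IAO basis.

I take the shape of the path as my opening question. In the calculation, along the path the bonds change in one stage.

Next I locate the saddle point. The computed path says that the transition state lies at 51% of the stretch of the path in which the bonds change. I add its character: judged by how far the bond changes have come, the transition state is central.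

I go to the middle of the stretch. The thing to look at is O4, held between C9 and C1. There, 50% into the stretch of the path in which the bonds change, the electronic energy at B3LYP-D3(BJ)/def2-SVP in the gas phase stands at 46.9 kcal/mol above the minimum at the reactant end of the path; C1-O4 is 1.72 Å long (bond order 0.54), C9-O4 is 1.84 Å long (0.48).

How do the two oxygen bonds stand against each other at the top? The bond orders say that C1-O4 and C9-O4 are about equally far along at the transition state.

That brings me to the height. The path itself has a 46.9 kcal/mol barrier in electronic energy above the minimum at the reactant end of the path at B3LYP-D3(BJ)/def2-SVP in the gas phase. A single-point energy on the same geometries yields a 50.9 kcal/mol barrier in electronic energy above the minimum at the reactant end of the path at ωB97M-V/def2-TZVP//B3LYP-D3(BJ)/def2-SVP in the gas phase.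

I move on toward the product end. I keep my eye on the same two distances from O4, one to C1 and one to C9, and on the energy. Further along, 75% into the stretch of the path in which the bonds change, the electronic energy at B3LYP-D3(BJ)/def2-SVP in the gas phase stands at 37.0 kcal/mol above the minimum at the reactant end of the path; C1-O4 is 1.49 Å long (bond order 0.86), C9-O4 is 2.08 Å long (0.18).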